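`C[C@@H:6](C(F)(F)F)[CH2:8][N+:7](C)(C)[O-:9]`

What happens to this elimination when the trifluoromethyl group on C6 is replaced by an isopropyl group?

What does that one swap do to the barrier, and to the passage of H6 from C6 to O9? Let us take it patiently, beginning with the drawing. The trifluoromethyl member runs `C[C@@H:6](C(F)(F)F)[CH2:8][N+:7](C)(C)[O-:9]>>C[C:6](C(F)(F)F)=[CH2:8].C[N:7](C)[OH:9]`, and the isopropyl member starts from `CC(C)[C@H:6](C)[CH2:8][N+:7](C)(C)[O-:9]` and ends in `[CH2:8]=[C:6](C)C(C)C` and the same `C[N:7](C)[OH:9]`. In each reactant N7 carries a positive formal charge and O9 a negative one, C8 is bonded to N7, and C6 is bonded to C8. Look at what changes: H6-O9 forms, H6-C6 breaks, C8-N7 breaks, and C6-C8 rises to a double bond, all in the same step. The varied group stands directly on C6, an atom that loses H6 and ends up doubly bonded to C8. A methyl group sits beside it on C6 in both members. Three questions are open. How high is each barrier? What does each transition state look like? Where does each reaction end?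

Start with the barrier. Energies are given in electronic energy at ωB97M-V/def2-TZVP//B3LYP-D3(BJ)/def2-SVP in the gas phase, unless something else is named, and a barrier is counted from the reactant at its lowest located minimum. In the calculation, going from the trifluoromethyl member to the isopropyl member raises the barrier in electronic energy above the reactant at its lowest located minimum at ωB97M-V/def2-TZVP//B3LYP-D3(BJ)/def2-SVP in the gas phase by 4.1 kcal/mol, from 23.5 kcal/mol to 27.6 kcal/mol.

Now each transition state, one bond at a time. Charges are IAO charges and bond orders are Wiberg bond orders in the IAO basis, at B3LYP-D3(BJ)/def2-SVP. The group stands on C6. The bond to ask about next is H6-C6, the one that C6 is losing. How long has it become? In the optimised structures, H6-C6 at the transition state of the isopropyl member, 1.32 Å, is shorter than that bond at the transition state of the trifluoromethyl member, 1.40 Å. The same hydrogen is moving toward O9. How close has it come? At these saddle points, H6-O9 at the transition state of the trifluoromethyl member, 1.21 Å, is shorter than that bond at the transition state of the isopropyl member, 1.28 Å. The third bond is C8-N7, which ties the carbon framework to the nitrogen. How long is it? For this bond, C8-N7 at the transition state of the trifluoromethyl member, 1.93 Å, is shorter than that bond at the transition state of the isopropyl member, 2.09 Å.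

What about the charges on the reacting atoms? Take the atom that carries the group: the charge on C6 at the transition state of the isopropyl member, -0.14 e, is more positive than that at the transition state of the trifluoromethyl member, -0.22 e. At the nitrogen and the oxygen, the charge on N7 at the transition state of the trifluoromethyl member, 0.15 e, is more positive than that at the transition state of the isopropyl member, 0.12 e, and the charge on O9 at the transition state of the trifluoromethyl member, -0.49 e, and that at the transition state of the isopropyl member, -0.49 e, are about the same.

How evenly does H6 pass from C6 to O9? In the calculation, H6-C6 and H6-O9 are about equally far along at the transition state of the trifluoromethyl member, and H6-C6 and H6-O9 are about equally far along at the transition state of the isopropyl member. Along the whole path, the transition state is central in both members.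

Where does each step end, with the two products apart? Here the reaction energy in electronic energy between the separate, relaxed molecules of the two sides at ωB97M-V/def2-TZVP//B3LYP-D3(BJ)/def2-SVP in the gas phase for the trifluoromethyl member, 7.6 kcal/mol, is higher than that for the isopropyl member, 3.2 kcal/mol. For a second look at the barriers, the barrier in electronic energy above the reactant at its lowest located minimum at B3LYP-D3(BJ)/def2-SVP in the gas phase for the isopropyl member, 18.7 kcal/mol, is higher than that for the trifluoromethyl member, 15.8 kcal/mol.

And the H6-O9 distance at the transition state: how does it go with the barrier?

In this pair the lower barrier in electronic energy above the reactant at its lowest located minimum at ωB97M-V/def2-TZVP//B3LYP-D3(BJ)/def2-SVP in the gas phase goes with the shorter H6-O9 distance at the transition state.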